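An ethyl ester group on one partner and a trifluoromethoxy group on the other stand next to the reacting atoms of `CCOC(=O)[C:7]#[N+:1][S-:2].C[C:9](C)=[CH:8]OC(F)(F)F>>CCOC(=O)[C:7]1=[N:1][S:2][C@H:8](OC(F)(F)F)[C:9]1(C)C`. As drawn, from left to right, this step is a 1,3-dipolar cycloaddition of a nitrile sulfide to an alkene.

What does the nitrile sulfide bring? Its reacting atoms are the chain C7, N1, S2. C7 is triple-bonded to N1, and N1 is singly bonded to the terminal S2. As drawn, N1 carries a formal plus charge and S2 a formal minus charge. The carbonyl carbon of the ester group is bonded to C7, and that group is the one substituent of the chain. S2 bears nothing beyond N1.

What does the alkene bring? Its reacting atoms are the two ends of the double bond C9-C8, and these ends differ. C9 bears two methyl groups and no hydrogen. C8 bears one hydrogen and the trifluoromethoxy group, bonded through its oxygen.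

Which end meets which? The carbon end of the chain joins the dimethyl-substituted end of the alkene: C7-C9 forms. The sulfur end joins the oxygen-bearing end: S2-C8 forms. Two bonds form in the same step, and none breaks as drawn. C7-N1 drops to a double bond, and C9-C8 drops to a single bond. The formal charges on N1 and S2 are absent from the product.

What is new in the product? It holds a five-membered ring of one nitrogen, one sulfur and three carbons. C9 now has four carbon neighbours, and C8 is a stereocentre bearing sulfur, oxygen, carbon and hydrogen.

In this class two molecules meet at the saddle point; level, geometries and harmonic frequencies: B3LYP-D3(BJ)/def2-SVP, gas phase; both barriers count from the separated molecules. Vibrations keep half a quantum each even at absolute zero: the zero-point energy; its change on the way to the saddle point goes into the barrier. The barrier goes from 6.5 kcal/mol in electronic energy to 7.2 kcal/mol with zero-point energy: by +0.7 kcal/mol. In the 491 reactions counted for this class the median correction is +1.0 kcal/mol, four in five from +0.7 kcal/mol to +1.3 kcal/mol. For a further reaction of the class: its electronic barrier plus 1.0 kcal/mol, margin 0.3 kcal/mol: enough in at least four of five counted reactions. For this reaction the sum is 7.5 kcal/mol, the computed barrier 7.2 kcal/mol: a gap of 0.3 kcal/mol, inside the margin.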